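`CC(=O)c1cccc(-[c:5]2[n:4][s:2][c:6](=O)[o:9]2)c1>>CC(=O)c1cccc([C:5]#[N+:4][S-:2])c1.O=[C:6]=[O:9]`

`CCOc1cccc(-[c:5]2[n:4][s:2][c:6](=O)[o:9]2)c1>>CCOc1cccc([C:5]#[N+:4][S-:2])c1.O=[C:6]=[O:9]`

The two reactions drawn here belong to one class: read from left to right, each is a loss of carbon dioxide from a 1,3,4-oxathiazol-2-one to a nitrile sulfide.

The five-membered ring is the same in the acetyl member and the ethoxy member, and it holds one sulfur, one nitrogen, one oxygen and two carbons. It runs from C5 through N4, S2, C6 and O9 back to C5. C6 also carries a carbonyl oxygen outside the ring, and C5 carries a benzene ring. In both reactions two bonds break, C5-O9 and S2-C6, and none forms. These two breaks divide the five-membered ring into two fragments. One fragment is C5, N4 and S2, still attached to the benzene ring: a nitrile sulfide in which C5 and N4 are joined by a triple bond, N4 bears a formal positive charge and S2 a formal negative charge. The other fragment is C6, O9 and the carbonyl oxygen, which leave as carbon dioxide; C6-O9 rises to a double bond. The one change lies on the benzene ring. The acetyl member has an acetyl group there, joined through its carbonyl carbon, and the ethoxy member has an ethoxy group, joined through its oxygen. In each member the group stands meta to the ring carbon that bears C5, three bonds from C5 and on no atom that gains or loses a bond. Each nitrile sulfide keeps its group at that position.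

For either member a barrier is the height above the reactant at its lowest located minimum; no lower barrier is named where the two lie within 1.0 kcal/mol; no structure is optimised anew for either level: the geometries are those of B3LYP-D3(BJ)/def2-SVP; all barriers here are electronic energies in the gas phase.

At B3LYP/def2-SVP, the acetyl member has a barrier of 34.7 kcal/mol and the ethoxy member one of 33.4 kcal/mol: the ethoxy member has the lower barrier, by 1.3 kcal/mol.

At B3LYP-D3(BJ)/def2-SVP one finds a barrier of 34.7 kcal/mol for the acetyl member and of 33.1 kcal/mol for the ethoxy member; the ethoxy member's is the lower by 1.6 kcal/mol.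

The change from B3LYP/def2-SVP to B3LYP-D3(BJ)/def2-SVP moves the acetyl member's barrier by 0.0 kcal/mol and the ethoxy member's by -0.3 kcal/mol; taken as the ethoxy member's barrier less the acetyl member's, the gap is -1.3 kcal/mol at B3LYP/def2-SVP and -1.6 kcal/mol at B3LYP-D3(BJ)/def2-SVP, a move of 0.3 kcal/mol.

With 189 pairs of 157 reactions of this class counted, barriers move by 0.2 kcal/mol in the median, gaps by 0.1 kcal/mol, each taken without its sign; in eight of ten pairs the gap moves by 0.3 kcal/mol at most; the order that is called at B3LYP/def2-SVP, in 73 pairs, stands at B3LYP-D3(BJ)/def2-SVP in 62, is turned round in none and is too close to call in 11; this pair is among those counted.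

If a further pair of this class is in question, the gap at B3LYP/def2-SVP carries over to B3LYP-D3(BJ)/def2-SVP as it is, within 0.3 kcal/mol in eight cases of ten; a barrier by itself moves by 0.2 kcal/mol in the median, at least twice as far as a gap (0.1 kcal/mol); how true either level is lies outside these numbers.

With 0.3 kcal/mol, the move of this pair's gap lies within the allowance of 0.3 kcal/mol; and the order stands: the lower barrier is the ethoxy member's at B3LYP/def2-SVP and at B3LYP-D3(BJ)/def2-SVP.

How often such an estimate holds was counted on some computed cases of the class; for further cases it may hold less often.

On the same geometries the more reliable ωB97M-V/def2-TZVP gives barriers of 42.3 kcal/mol for the acetyl member and 40.3 kcal/mol for the ethoxy member.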